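`C[C:6]1=[C:9](C)[C@H:2](F)[C:3]1=O`

The starting molecule has a ring of four carbon atoms. C2 bears a fluorine and a hydrogen, and as drawn it is a stereocentre. C3, its neighbour in the ring, is the carbonyl carbon, with the oxygen outside the ring. C6 and C9 share the double bond of the ring, and each of them bears one methyl group. C6 stands next to the carbonyl carbon, and C9 stands next to the carbon with the fluorine. The reaction as drawn is `C[C:6]1=[C:9](C)[C@H:2](F)[C:3]1=O>>C[C:6](/[C:9](C)=[CH:2]\F)=[C:3]=O`.

Reading the two sides against each other gives the list of changes. On the right the ring is gone. C3-C2 breaks. C3 now stands between its oxygen and C6 with a double bond on each side, so C3-C6 rises to a double bond. C9-C2 rises to a double bond as well, and C6-C9 drops to a single bond. The fluorine and the hydrogen stay on C2, and each methyl group stays on its carbon. C2 is no longer a stereocentre on the right. One pair of atoms loses its connection, and the other three changes are changes of order between atoms that stay bonded.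

As drawn, from left to right, this step is an electrocyclic ring opening of a cyclobutenone to a vinylketene.

Three things are open. Where along the path does the transition state lie? How high is it? In how many stages do the bonds change? For the energies that answer these, barriers are counted from the minimum at the reactant end of the path; unless something else is named they are given in electronic energy, in the gas phase, at B3LYP-D3(BJ)/def2-SVP. For the bonds, bond orders are Wiberg bond orders in the IAO basis.

The bond to keep in view is C3-C2, the ring bond between the carbonyl carbon and the carbon with the fluorine. How long is it partway up the climb, and what bond order does it have there? 25% into the stretch of the path in which the bonds change, the electronic energy at B3LYP-D3(BJ)/def2-SVP in the gas phase stands at 26.6 kcal/mol above the minimum at the reactant end of the path; C3-C2 is 1.85 Å long (bond order 0.70).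

Where, then, is the top of the climb? The transition state comes at 56% of the stretch of the path in which the bonds change. Judged by how far the bond changes have come, the transition state is late. As for the ring bond, C3-C2 reaches half of its change at 48% of the stretch of the path in which the bonds change.

How high is that transition state? In the calculation the step has a barrier in electronic energy above the minimum at the reactant end of the path at B3LYP-D3(BJ)/def2-SVP in the gas phase that comes to 36.7 kcal/mol. Beside it stands a barrier in electronic energy above the minimum at the reactant end of the path at ωB97M-V/def2-TZVP//B3LYP-D3(BJ)/def2-SVP in the gas phase that comes to 40.4 kcal/mol.

In how many stages do the bonds change? Along the path the bonds change in one stage.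

Past the transition state, C3 and C2 are again the two atoms to look at. How far apart do they stand towards the close of the stretch, and what bond order remains between them? 94% into the stretch of the path in which the bonds change, the electronic energy at B3LYP-D3(BJ)/def2-SVP in the gas phase stands at 25.7 kcal/mol above the minimum at the reactant end of the path; C3-C2 is 2.46 Å long (bond order 0.12).

The point at 94% of that stretch is not the path's end: its energy stands 22.9 kcal/mol above the minimum at the product end of the path. The step carries a 2.8 kcal/mol reaction energy in electronic energy between the minima at the two ends of the path at B3LYP-D3(BJ)/def2-SVP in the gas phase.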